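Study note, for later. The forecaster had the structures, the bonds that change, the level, the medium and the question asked. It had no number from the calculation.

The step as drawn: `CC(=O)c1cc[c:7](-[c:2]2[n:6][o:4][c:5](=O)[o:9]2)o1>>CC(=O)c1cc[c:7]([N:6]=[C:2]=[O:9])o1.O=[C:5]=[O:4]`. On the left, a five-membered ring of C2, N6, O4, C5 and O9 hangs on C7 of a furan through the C7-C2 bond. C5 carries a carbonyl oxygen, and an acetyl group stands on the other furan carbon beside the furan oxygen. One bond forms and three break: C7-N6 forms, while C7-C2, N6-O4 and C5-O9 break. Reading across, N6 ends up on C7, C2 ends up between N6 and O9, and C5 leaves with O4 and its carbonyl oxygen as carbon dioxide.

The step drawn here, read from left to right, is a loss of carbon dioxide from a dioxazolone to an isocyanate (the Lossen type).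

The forecaster reasoned that a weak nitrogen-oxygen single bond would be traded for carbon dioxide and an isocyanate. It concluded that the step should be strongly exothermic, and that the transition state should come before the midpoint of the change. The forecaster judged that the reactant bonds would be only modestly stretched at that point. The forecaster expected N6-O4 to lead because it thought this the weakest bond of the ring. The forecaster thought that stretching N6-O4 would build electron deficiency on N6, and that this would invite the migrating group. C7 was expected to be partway over to N6, with the forming distance still long. N6-O4 should be stretched only moderately. The forecaster also guessed a height for the barrier.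

Now the calculation, starting with the bond that forms at C7. The new bond finishes with C7-N6 at 1.36 Å at the product end of the path. The optimised transition state has C7-N6 at 2.11 Å at the transition state. The forecast of 2.12 Å for C7-N6 was 0.01 Å too long, which counts as a hit.

The nitrogen-oxygen bond of the ring begins with N6-O4 at 1.40 Å at the reactant end of the path. In the computed transition state it stands with N6-O4 at 1.91 Å at the transition state. The forecast of 1.85 Å for N6-O4 was 0.06 Å too short, which counts as a hit.

The carbon-oxygen bond that opens the ring has C5-O9 at 1.39 Å at the reactant end of the path, and then C5-O9 at 2.09 Å at the transition state. The bond from the furan to C2 has C7-C2 at 1.44 Å at the reactant end of the path, and then C7-C2 at 1.50 Å at the transition state.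

Next, bonding and charge. Charges are IAO charges and bond orders are Wiberg bond orders in the IAO basis, at B3LYP-D3(BJ)/def2-SVP. The ring oxygen beside C2 has -0.29 e on O9 at the reactant end of the path, and then -0.46 e on O9 at the transition state. The ring oxygen beside N6 has -0.20 e on O4 at the reactant end of the path, and then -0.30 e on O4 at the transition state.

Back to the bonds that open the ring, which stand at an N6-O4 bond order of 0.37 and a C5-O9 bond order of 0.22. The two bonds at the migrating carbon stand at a C7-C2 bond order of 0.89 and a C7-N6 bond order of 0.18. Inside the departing carbon dioxide the structure has an O4-C5 bond order of 1.65, and on the isocyanate side it has a C2-O9 bond order of 1.49.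

How far has each bond come by then? In the ring, N6-O4 stands at 63% of its change in bond order, and C5-O9 stands at 78% of its change in bond order. The guess that N6-O4 would lead does not hold at the transition state, where C5-O9 is further along. At the migrating carbon, C7-N6 stands at 16% of its change in bond order, and C7-C2 stands at 18% of its change in bond order. At the transition state, C7-C2 and C7-N6 are about equally far along. Along the path N6-O4 changes before C7-N6, and along the path C5-O9 changes before C7-N6. The four forming and breaking bonds have made 44% of their change in bond order on average at the transition state, alongside a synchronicity of 0.59 at the transition state. As for where the transition state stands along the path, the blind forecast that the transition state would be early does not hold: the saddle point is central. The path runs in one stage.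

Last, the energies. Unless something else is named, an energy here is an electronic energy with zero-point energy at ωB97M-V/def2-TZVP on geometries from B3LYP-D3(BJ)/def2-SVP in the gas phase, and a barrier is counted from the reactant at its lowest located minimum. The overall step has a reaction energy in electronic energy with zero-point energy between the separate, relaxed molecules of the two sides at ωB97M-V/def2-TZVP//B3LYP-D3(BJ)/def2-SVP in the gas phase that comes to -44.3 kcal/mol. The climb to the transition state comes out as a barrier of 40.7 kcal/mol in electronic energy with zero-point energy above the reactant at its lowest located minimum at ωB97M-V/def2-TZVP//B3LYP-D3(BJ)/def2-SVP in the gas phase. The blind forecast of 32.0 kcal/mol for the barrier in electronic energy with zero-point energy above the reactant at its lowest located minimum at ωB97M-V/def2-TZVP//B3LYP-D3(BJ)/def2-SVP in the gas phase was 8.7 kcal/mol too low.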